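`Fc1ccc([C:4]2=[C:9](F)[C:10](=[O:1])[C:5](=[O:3])[O:7]2)cc1>>[O+:3]#[C-:5].Fc1ccc([C:4](=[O:7])[C:9](F)=[C:10]=[O:1])cc1`

`COC(=O)O[C:4]1=[C:9](F)[C:10](=[O:1])[C:5](=[O:3])[O:7]1>>COC(=O)O[C:4]([C:9](F)=[C:10]=[O:1])=[O:7].[C-:5]#[O+:3]`

The pair shown is made of two reactions of a single class: each time, from left to right as drawn, a loss of carbon monoxide from a furan-2,3-dione to an alpha-oxoketene.

Both reactions start from a single five-membered ring of one oxygen and four carbons, and both end in two separate molecules. In each left-hand side the ring runs O7, C4, C9, C10, C5 and back to O7, with fluorine on C9, the carbonyl oxygen O1 on C10 and the carbonyl oxygen O3 on C5. Each right-hand side holds carbon monoxide, made up of C5 and O3, and an open-chain alpha-oxoketene that contains all the other atoms. Two bonds break, O7-C5 and C5-C10, and they are the two that tie C5 into the ring. No bond on the right joins atoms that are unbonded on the left; the remaining changes lie between atoms joined on both sides. O7-C4 rises to a double bond, C10-C9 rises to a double bond, C5-O3 rises to a triple bond, and C9-C4 drops to a single bond.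

The one group that is changed stands on C4. In the 4-fluorophenyl member it is a 4-fluorophenyl ring, joined to C4 through a ring carbon; in the methoxycarbonyloxy member it is a methoxycarbonyloxy group, joined to C4 through an oxygen. On the left-hand side the group therefore sits on an atom whose bonds change, and that atom is next to O7, one end of the breaking O7-C5 bond. On the right-hand side it stands on the same atom, now the carbonyl carbon bearing O7, next to C9 of the ketene unit.

Structures are not part of the comparison: reactants and products are those optimised at B3LYP-D3(BJ)/def2-SVP for both levels; one definition serves both members: right-hand side less left-hand side, taken between the separate, relaxed molecules of the two sides; only the level changes; the reaction energies stay electronic and in the gas phase; two reaction energies within 1.0 kcal/mol of each other are too close to call; otherwise the more negative one is named as the lower.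

At B3LYP-D3(BJ)/def2-SVP the reaction energy of the 4-fluorophenyl member is 31.2 kcal/mol and that of the methoxycarbonyloxy member 16.5 kcal/mol; the methoxycarbonyloxy member's reaction energy is the lower of the two, by 14.7 kcal/mol.

The 4-fluorophenyl member's reaction energy at ωB97M-V/def2-TZVP amounts to 23.2 kcal/mol, the methoxycarbonyloxy member's to 9.7 kcal/mol; the two differ by 13.5 kcal/mol, with the methoxycarbonyloxy member the lower.

The difference, the methoxycarbonyloxy member's reaction energy less the 4-fluorophenyl member's, is itself a reaction energy: that of a formal exchange, the methoxycarbonyloxy member's reaction run forwards and the 4-fluorophenyl member's run backwards.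

On going from B3LYP-D3(BJ)/def2-SVP to ωB97M-V/def2-TZVP the reaction energy of the 4-fluorophenyl member shifts by -8.0 kcal/mol, the one of the methoxycarbonyloxy member by -6.8 kcal/mol; that takes the difference from -14.7 kcal/mol to -13.5 kcal/mol: a change of 1.2 kcal/mol.

In this class, where 391 pairs of 284 reactions are counted, signs aside, the median is 8.0 kcal/mol for a reaction energy's shift and 0.5 kcal/mol for a difference's change, and 1.8 kcal/mol bounds the change in eight pairs out of ten; 231 pairs can be ranked at B3LYP-D3(BJ)/def2-SVP, and at ωB97M-V/def2-TZVP the ranking is unchanged in 204, reversed in none and lost, as too close, in 27; this pair is one of the pairs counted for the class.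

If a further pair from the class is to be judged, the difference at B3LYP-D3(BJ)/def2-SVP serves as the estimate at ωB97M-V/def2-TZVP, to within 1.8 kcal/mol eight times out of ten; the lower member stays the lower in 204 of 231 pairs that can be ranked; one reaction energy alone shifts by 8.0 kcal/mol in the median, at least double the 0.5 kcal/mol of a difference; the counts compare one setting with the other and give no verdict on either level.

Carried over unchanged, this pair's difference would be off by 1.2 kcal/mol, within the 1.8 kcal/mol allowed; and the methoxycarbonyloxy member keeps the lower reaction energy from B3LYP-D3(BJ)/def2-SVP to ωB97M-V/def2-TZVP.

How often such an estimate holds was counted on some computed cases of the class; for further cases it may hold less often.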